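`[BH3-:6][NH3+:4].C[Si](C)(C)CC[CH:1]=[O:5]`

The bonds to be made are H4-O5 and H6-C1, and the bonds to be broken are H4-N4 and B6-H6, in the reaction `[BH3-:6][NH3+:4].C[Si](C)(C)CC[CH:1]=[O:5]>>[BH2:6][NH2:4].C[Si](C)(C)CC[CH2:1][OH:5]`. The step drawn here, read from left to right, is a transfer of two hydrogens from an amine borane to a carbonyl group.

The molecule that gives up the two hydrogens is ammonia borane, `[BH3-:6][NH3+:4]`. Its boron atom B6 and its nitrogen atom N4 are joined by a single bond; B6 carries three hydrogens and a formal negative charge, and N4 carries three hydrogens and a formal positive charge. H4 is one of the three hydrogens on N4, and H6 is one of the three on B6. The other four hydrogens of this molecule stay where they are. The molecule that takes up H4 and H6 is an aldehyde, `C[Si](C)(C)CC[CH:1]=[O:5]`. A double bond joins its carbonyl carbon C1 to its oxygen O5, and O5 carries no other group. C1 bears one hydrogen and a methylene group. That methylene group is joined to a second one, and the second is joined to the silicon atom of a trimethylsilyl group, so two methylene groups lie between C1 and silicon.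

Reading across the arrow, H4 passes from N4 to O5, and H6 passes from B6 to C1. The hydrogen on nitrogen thus goes to oxygen, and the hydrogen on boron goes to carbon. C1-O5 drops to a single bond. O5 now holds the former H4 as a hydroxyl group, and C1 carries the former H6, its original hydrogen, the methylene group and O5. The aldehyde has become the primary alcohol `C[Si](C)(C)CC[CH2:1][OH:5]`, and its chain and trimethylsilyl group are drawn unaltered on both sides. The other product is aminoborane, `[BH2:6][NH2:4]`, in which B6 and N4 carry two hydrogens each and neither atom bears a formal charge. B6 and N4 remain bonded to each other. In the same step, two hydrogens leave the neighbouring atoms B6 and N4 and arrive on the neighbouring atoms C1 and O5.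

Counted from the complex of the two partners, the energies are electronic, at B3LYP-D3(BJ)/def2-SVP in the gas phase; how far a bond has come is measured by the share made of its change in Wiberg bond order from end to end of the path. 11.0 kcal/mol is the barrier, -15.2 kcal/mol the reaction energy. The saddle point in numbers: H4-O5 1.37 Å (bond order 0.28), H6-C1 1.41 Å (bond order 0.40), H4-N4 1.14 Å (bond order 0.61) and B6-H6 1.36 Å (bond order 0.54). At the saddle point the four forming and breaking bonds have come 35% of their way on the mean; its class, 97 steps computed alike, has a median of 38%, with eight of ten from 35% to 41%: this step lies at the lower edge of that span. These steps split at their median reaction energy, -15.3 kcal/mol: the more downhill half has its saddle points at a median of 38%, the other half at 39%: in this class the two halves do not part clearly; this step is of the less downhill half. Three classes, computed alike and ordered by their median reaction energies, each with that median and, behind it, the median of how far the bonds have come at its saddle points: a 1,3-dipolar cycloaddition of a diazo compound to an alkyne, 233 steps: -44.0 kcal/mol, 27%; this step's class, 97 steps: -15.3 kcal/mol, 38%; a loss of carbon monoxide from a pyrrole-2,3-dione to an imidoylketene, 49 steps: +39.7 kcal/mol, 75%. At the more reliable ωB97M-V/def2-TZVP the median reaction energy for the loss of carbon monoxide from a pyrrole-2,3-dione to an imidoylketene would be about +31 kcal/mol in place of +39.7 kcal/mol.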